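Picture what the forecaster had to work with: two drawn structures, the list of bonds that change, and the name of the method. It had no geometry of the saddle point and no energy. You are in the same position for a moment, so look at the drawing with me.

The reactant is `[H]/N=[C:3]1\[O:5][CH2:6][C@H:9]2C[C@@H:2]12`. A five-membered ring holds C3, O5, C6, C9 and C2, and a three-membered ring shares the C9-C2 edge with it. The product is the open chain `N=[C:3]=[CH:2]C[CH2:9][CH:6]=[O:5]`. What has to change? C3-O5 breaks, C9-C2 breaks, C6-H6 breaks, and C9-H6 forms. In the drawn product O5-C6 rises to a double bond and C3-C2 rises to a double bond. C6 and C9 are neighbours, so H6 shifts from one carbon to the next.

How did the forecaster reason from there? The forecaster reasoned that three bonds would have to be substantially broken at once. It thought a hydrogen shift between neighbouring saturated carbons should be costly in itself, since the hydrogen would have to bridge two centres in a tight arrangement. The forecaster held that the nitrogen could steady positive character at C3 and that O5 could take up electron density. It judged that this help would not make the step easy, and it expected a barrier above that of a simple ring opening.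

And the geometry? The forecaster expected C3-O5 to be stretched yet not severed, since it pictured the cumulated system as only partly built. It expected H6 to sit near the middle of a bridge between C6 and C9. The forecaster assumed that all bond changes would be about equally advanced, so it guessed a central transition state.

Now the calculation, geometry first. At the saddle point it gives lengths of 1.67 Å for C9-H6 and 1.21 Å for C6-H6 and 2.37 Å for C3-O5 and 2.03 Å for C9-C2 at the transition state. For the two heavy-atom bonds, set beside these a C3-O5 distance of 1.37 Å in the reactant as the data set optimised it and a C9-C2 distance of 1.50 Å. Where does H6 stand? The calculation finds that C9-H6 at the transition state, 1.67 Å, is longer than C6-H6, 1.21 Å. So H6 sits closer to C6 than the mid-bridge position the forecaster expected.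

How far has each bond come? A word on the measure: bond orders are Wiberg bond orders in the IAO basis and charges are IAO charges, at B3LYP-D3(BJ)/def2-SVP on the data set's geometries. For the hydrogen, the calculation finds that C9-H6 has made 23% of its change in bond order at the transition state, and C6-H6 has made 33% of its change in bond order. For the ring bonds, C3-O5 has made 84% of its change in bond order, and C9-C2 has made 66% of its change in bond order. The bond changes are thus less evenly advanced than the forecaster assumed, with the ring bonds ahead of the hydrogen shift. Over all four, the four forming and breaking bonds have made 51% of their change in bond order on average, and the calculation gives a synchronicity of 0.69 at the transition state. What of O5? The calculation gives O5 with a charge of -0.36 e in the reactant as the data set optimised it and O5 with a charge of -0.61 e at the transition state.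

Now you need energies, and with them a convention: unless something else is named, an energy here is an electronic energy at ωB97X-D3/def2-TZVP in the gas phase, and a barrier is counted from the reactant as the data set optimised it. The energies at ωB97X-D3/def2-TZVP are those of the data set of Grambow, Pattanaik and Green; the set checked that the motion of the imaginary mode fits the bonds that change and reports no path followed down from the saddle point; bond orders, charges and any energy named at B3LYP-D3(BJ)/def2-SVP are ours, on the data set's geometries. How high is the climb? The calculation gives a barrier of 86.9 kcal/mol in electronic energy at ωB97X-D3/def2-TZVP in the gas phase (above the reactant as the data set optimised it). Between the two sides it gives a reaction energy of 15.8 kcal/mol in electronic energy at ωB97X-D3/def2-TZVP in the gas phase (between the two sides as the data set optimised them). For the way back it gives a 71.1 kcal/mol reverse barrier in electronic energy at ωB97X-D3/def2-TZVP in the gas phase (above the product as the data set optimised it).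

That leaves the verdicts, guess by guess. On the height: the blind forecast of 53.0 kcal/mol for the barrier in electronic energy at ωB97X-D3/def2-TZVP in the gas phase (above the reactant as the data set optimised it) came out 33.9 kcal/mol too low. On the carbon-oxygen bond: the blind forecast of 2.00 Å for C3-O5 at the transition state came out 0.37 Å too short. On the new bond to hydrogen: the forecast of 1.35 Å for C9-H6 came out 0.32 Å too short. On the position of the saddle point: the blind forecast that the transition state would be central holds: this is a central transition state.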